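In `CC[C:6]#[N+:9][CH2-:8].COC(=O)O[CH:7]=[CH2:2]>>CC[C:6]1=[N:9][CH2:8][C@@H:7](OC(=O)OC)[CH2:2]1`, the bonds to be made are C6-C2 and C8-C7.

The step drawn here, read from left to right, is a 1,3-dipolar cycloaddition of a nitrile ylide to an alkene.

What does each molecule bring to those bonds? The nitrile ylide is a chain of three heavy atoms. C6 carries an ethyl group and is triply bonded to N9, which bears the formal positive charge. N9 is singly bonded to C8, a methylene end with the formal negative charge. In the alkene, C2 is a methylene end, doubly bonded to C7, and C7 carries one hydrogen and the oxygen of a methyl carbonate group.

Does any bond break? The drawing shows none that breaks. C2-C7 drops to a single bond, and the triple bond between C6 and N9 becomes a double bond.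

What does the product look like? It has a five-membered ring of C6, N9, C8, C7 and C2. The formal charges of the ylide are absent from it, and C7 is a stereocentre, drawn with one configuration.

Every structure stays as optimised in the gas phase; a solvent model changes the energy alone; the zero of every barrier is the separated molecules; all barriers rest on electronic energies from B3LYP-D3(BJ)/def2-SVP.

In the gas phase this step's barrier is 2.9 kcal/mol; in a conductor-like polarizable continuum model of acetonitrile it is 4.1 kcal/mol, and the shift is +1.2 kcal/mol.

Taking the 166 counted steps of the class together, the shifts centre on a median of +1.8 kcal/mol, with eight of ten inside +0.8 kcal/mol to +2.7 kcal/mol; this step belongs to those counted and lies within that span.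

Turning to a further step of this class, add 1.8 kcal/mol to the value in the gas phase, and the result estimates that step's barrier in the conductor-like model of acetonitrile, in most cases within 1.0 kcal/mol (so far does the span reach from its median); the margin takes up the spread of the shift: how near a continuum model comes to a real solvent is another matter; more than half of the median shift is margin here (1.0 kcal/mol of 1.8 kcal/mol): the direction carries to a further step, the size much less so.

With this step's own numbers the rule reads 2.9 kcal/mol plus 1.8 kcal/mol, or 4.7 kcal/mol, beside 4.1 kcal/mol computed in the conductor-like model of acetonitrile; the two lie 0.6 kcal/mol apart, inside the margin; had nothing been added, 1.2 kcal/mol would lie between the two.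

How often such an estimate holds was counted on some computed cases of the class; for further cases it may hold less often.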